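The forecaster could see the structures of the two reactants, the list of bonds that change, the level and the medium, and what was being asked. It could see no number from the calculation, neither an energy nor a distance. The reaction as drawn is `C(C)(C)(O[C@@:7]([O-:4])([NH2+:8]CC[C@@H]1O[C@@](c2ccccc2)(OCC1)C)Oc1ccccc1)C.[O:10]=[c:9]1cccc[nH:3]1>>c1cc(ccc1)[C@@]1(C)OCC[C@@H](O1)CC[NH:8][C@:7]([OH:4])(OC(C)(C)C)Oc1ccccc1.c1c[c:9]([OH:10])[n:3]cc1`. In kind, the step is a proton relay via 2-pyridone that turns a zwitterionic tetrahedral adduct into the neutral form.

Begin with the substrate. C7 carries four neighbours: the oxygen of the tert-butoxy group, the oxygen of the phenoxy group, O4 with a formal negative charge, and N8 with a formal positive charge. N8 holds H8, another hydrogen and a two-carbon chain. That chain ends on a six-membered ring with two oxygens in it, and the carbon between those oxygens bears a methyl and a phenyl group. The pyridone holds H3 on N3, and O10 is the carbonyl oxygen on C9. Two bonds form, O4-H3 and H8-O10. Two bonds break, N8-H8 and N3-H3. In the products O4 bears the former H3, O10 bears the former H8, N3 carries no hydrogen, and the formal charges on O4 and N8 are gone.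

The forecaster reasoned that charge separation across a single tetrahedral carbon would be very costly. The forecaster judged that the alkoxide on C7 would remain a very strong base. It expected the collapse to the neutral form to be strongly downhill, even after paying for what it mistook for the less favourable tautomer of the shuttle; in the gas phase, the free hydroxy form is slightly more stable than the pyridone. The forecaster concluded that such a transfer between well-matched partners should face a low barrier.

The forecaster argued that the alkoxide would be the driving force. H3 should therefore be the proton further over, with a short O4-H3 contact at the transition state. The ammonium proton H8 should sit mostly on N8 in the transition state. The forecaster reasoned that O10 would become strongly basic only once N3 had lost its proton. The forecaster pictured H8-O10 at that point as a short contact and no finished bond.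

Now to the computed side. OrbMol v2 (a neural network potential) produced both geometries and energies. For this step, values are gas-phase electronic energy, measured from the path's first minimum, if nothing else is said; at the reactant end the molecules form one complex.

The two sides of the step come out with a -1.9 kcal/mol reaction energy from one end of the path to the other, with the products still together as one complex. At this level, and from complex to complex, the step is less downhill than the forecaster expected. Next comes the climb, with a barrier of 5.4 kcal/mol. The blind guess of 2.5 kcal/mol for the barrier came out 2.9 kcal/mol too low. A single starting conformer lies behind the barrier.

Now the proton H3. The reactant has an N3-H3 separation of 1.04 Å in the path's first minimum, and the product has O4-H3 measuring 1.00 Å at the product end of the path. The saddle point has N3-H3 of length 1.14 Å at the saddle point and O4-H3 measuring 1.37 Å at the saddle. The guess of 1.20 Å for O4-H3 came out 0.17 Å too short.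

GFN2-xTB gave the Wiberg bond orders. The same proton shows a bond order of 0.61 for N3-H3 at the saddle point and a bond order of 0.27 for O4-H3. The neighbouring bond on C7 comes in at a bond order of 1.18 for C7-O4.

Now the proton H8. Its two bonds show a bond order of 0.37 for N8-H8 and a bond order of 0.49 for H8-O10. Beside them, the carbon-oxygen bond of the pyridone stands at a bond order of 1.31 for O10-C9. The reactant has an N8-H8 length of 1.05 Å at the reactant end, and the product has H8-O10 of length 0.99 Å at the path's product end. The transition state has N8-H8 at 1.35 Å at the saddle and H8-O10 measuring 1.17 Å at the transition state. As for the contact to O10, the guess of 1.50 Å for H8-O10 turned out 0.33 Å too long. The guess that H3 would lead while H8 sat mostly on N8 did not hold, as H8 is the proton further over. The potential imitates ωB97M-V with def2-TZVPD. To match DFT on similar steps, the energy of the saddle point was lowered by three tenths of a kcal/mol.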